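Let us put the step on the board: `O=[N+]([O-])c1ccc([C:9]#[CH:6])cc1.C[S:3][OH:8]>>C[S@:3]([C:9](c1ccc([N+](=O)[O-])cc1)=[CH2:6])=[O:8]`. C9 carries the aryl ring with its nitro group in the para position, and C6 is the terminal alkyne carbon with its own hydrogen. S3 carries a methyl group and O8, and O8 carries H8. Across the arrow two bonds form, C6-H8 and C9-S3, and one breaks, O8-H8. So H8 passes from O8 to C6, and S3 ends up on C9.

As drawn, from left to right, this step is a syn addition of a sulfenic acid to an alkyne over five centres, giving the vinyl sulfoxide.

What do we want to ask of this step? How high is its barrier? In which kind of energy do we quote that barrier, and from which starting point do we count it? How far does the number move when we change either choice?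

We need a convention before we write any energy on the board. The setting, unless another is named: electronic energy, ωB97M-V/def2-TZVP//B3LYP-D3(BJ)/def2-SVP, the gas phase, with a barrier measured from the separated molecules. For the saddle point of this step, the calculation gives a barrier that comes to 12.4 kcal/mol above the separated molecules, in electronic energy at ωB97M-V/def2-TZVP//B3LYP-D3(BJ)/def2-SVP in the gas phase.

Now we walk along the kinds of energy, one rung at a time, keeping the same saddle point in view. Next comes a barrier that comes to 10.7 kcal/mol above the separated molecules, in electronic energy with zero-point energy at ωB97M-V/def2-TZVP//B3LYP-D3(BJ)/def2-SVP in the gas phase. The enthalpy rung carries a barrier that comes to 10.2 kcal/mol above the separated molecules, in enthalpy at ωB97M-V/def2-TZVP//B3LYP-D3(BJ)/def2-SVP in the gas phase. On the free-energy rung we write a barrier that comes to 22.2 kcal/mol above the separated molecules, in free energy (harmonic, 1 atm) at ωB97M-V/def2-TZVP//B3LYP-D3(BJ)/def2-SVP in the gas phase.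

Grimme's treatment of low modes places the entropy of each vibration between that of a harmonic oscillator and that of a free rotor, the softer the vibration the closer to the rotor, while zero-point energy and enthalpy stay harmonic. With that treatment we write a barrier that comes to 23.3 kcal/mol above the separated molecules, in free energy (low modes after Grimme, 1 atm) at ωB97M-V/def2-TZVP//B3LYP-D3(BJ)/def2-SVP in the gas phase.

The standard state is the last thing we can change on this rung. The other standard state gives a barrier that comes to 21.4 kcal/mol above the separated molecules, in free energy (low modes after Grimme, 1 M) at ωB97M-V/def2-TZVP//B3LYP-D3(BJ)/def2-SVP in the gas phase. The same change in the harmonic count gives a barrier that comes to 20.4 kcal/mol above the separated molecules, in free energy (harmonic, 1 M) at ωB97M-V/def2-TZVP//B3LYP-D3(BJ)/def2-SVP in the gas phase.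

Where do we start the count, though? The same saddle point also stands at a barrier that comes to 18.7 kcal/mol above the complex of the two partners, in electronic energy at ωB97M-V/def2-TZVP//B3LYP-D3(BJ)/def2-SVP in the gas phase. On the free-energy rung with Grimme's low modes, we write a barrier that comes to 17.4 kcal/mol above the complex of the two partners, in free energy (low modes after Grimme, 1 atm) at ωB97M-V/def2-TZVP//B3LYP-D3(BJ)/def2-SVP in the gas phase.

And how far apart do the two starting points lie? Counted from the complex of the two partners the barrier in electronic energy at B3LYP-D3(BJ)/def2-SVP in the gas phase is 8.7 kcal/mol higher than counted from the separated molecules. The depth of the complex is no sharp number here: in a double-zeta basis close partners borrow each other's basis functions, and that lowers both the complex and the transition state by a few kcal/mol against the separated molecules.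

Where does the step lead? The path shows a reaction energy of -17.9 kcal/mol between the minima at the two ends of the path, in electronic energy at B3LYP-D3(BJ)/def2-SVP in the gas phase. The same path carries a reaction energy of -24.8 kcal/mol between the minima at the two ends of the path, in electronic energy at ωB97M-V/def2-TZVP//B3LYP-D3(BJ)/def2-SVP in the gas phase.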